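`[CH2:5]1[C@H:7]([CH3:1])[CH2:4][CH2:9][C@H:8]([C:3](=O)[NH:2]c2c(=O)n(cc(c2C)Br)Cc2ccc(F)cc2)[CH2:6]1`

The part that moves is the six-membered carbon ring C8-C6-C5-C7-C4-C9 of this amide: `[CH2:5]1[C@H:7]([CH3:1])[CH2:4][CH2:9][C@H:8]([C:3](=O)[NH:2]c2c(=O)n(cc(c2C)Br)Cc2ccc(F)cc2)[CH2:6]1`. C8 carries the amide carbonyl carbon C3, and C7, across the ring, carries the methyl carbon C1. The step is a cyclohexane ring passing out of its chair. The ring begins as a chair and finishes as a twist-boat. The amide nitrogen N2 joins C3 to a pyridone ring, which bears a methyl group and a bromine atom on its carbons and a fluorobenzyl group on its ring nitrogen. The origin of the energies and structures is OrbMol v2, which is a neural network potential. The chair is the one in which C3 on C8 is axial and C1 on C7 is equatorial. Whether this chair is the lower of the two was not computed.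

The forecaster noted that the substituents were cis and that the amide already paid for gauche contacts with the axial hydrogens on C5 and C4. Starting from the figures of an unsubstituted ring, the forecaster took both the barrier and the end point down, reasoning that this strain eased as the ring flattened and C3 swung outward. The cis pattern also suited the twist-boat, where both substituents could take roughly equatorial-like, isoclinal positions and the methyl lost little. The relief was judged greater at the end point than at the barrier, where eclipsing near C8 still hurt if the planar amide had to pass its neighbours. The amide was allowed to rotate out of trouble, with the hydrogen on N2 and the distant pyridone ring following along. The contact between the pyridone carbonyl and that hydrogen was taken to stay intact and count for little, and the fluorobenzyl group was treated as a spectator.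

The answer now turns to the calculation, taking the energies first and the geometry after. The potential approximates ωB97M-V with def2-TZVPD. The path runs through the chair, the saddle point and the twist-boat. Values are gas-phase electronic energy, measured from the starting form. The ring crosses a 10.7 kcal/mol barrier. One starting conformer stands behind the barrier. The guess of 9.8 kcal/mol for the barrier proved 0.9 kcal/mol too low. The end lies 5.1 kcal/mol above the start. The guess of 4.2 kcal/mol for the end minus the start proved 0.9 kcal/mol too low. The twist-boat needs 5.6 kcal/mol for the reverse step. The geometry completes the account. In the chair the total pucker of the ring is 0.56 Å, at the saddle point 0.59 Å, in the twist-boat 0.79 Å. C3-C8 turns as well on the way. This is the first leg of a ring inversion; the way on to the other chair was not computed.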